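Begin at the reactant end of the path, before any bond has started to change: a single molecule stands there, a beta-lactone. The step as drawn is `C[C@:4]1(c2ccccc2Cl)[CH2:6][C:7](=O)[O:3]1>>C[C:4](c1ccccc1Cl)=[CH2:6].O=[C:7]=[O:3]`. As drawn, from left to right, this step is a loss of carbon dioxide from a beta-lactone ([2+2] cycloreversion to an alkene).

The ring of the reactant has four members, C4, C6, C7 and O3, and read in that order it closes from O3 back onto C4. C7 is the carbonyl carbon of the lactone: it is bonded to C6 and O3 in the ring and carries its carbonyl oxygen outside the ring. C6 is a methylene group that stands between C4 and C7. C4 carries two groups outside the ring, a methyl group and a chlorophenyl group, and it bears no hydrogen. The chlorine of that group sits on the aromatic carbon next to the one bonded to C4. C4 is also a stereocentre, drawn with a defined configuration.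

Two bonds break in this step. C6-C7 breaks, and so does C4-O3; these two ring bonds share no atom. The other two ring bonds stay in place and change their order: C6-C4 rises to a double bond, and O3-C7 rises to a double bond. As drawn, no bond forms between atoms that were unbonded in the reactant, and all four bonds of the ring change in the same step.

The one molecule thus becomes two. C4 and C6 end up in the alkene `[CH2:6]=[C:4](C)c1ccccc1Cl`, and C7 and O3 leave with the carbonyl oxygen as carbon dioxide, `O=[C:7]=[O:3]`. The carbonyl oxygen stays on C7 throughout and becomes the second oxygen of that molecule. In the alkene, C6 is a methylene end bearing two hydrogens, and C4 keeps both its methyl group and its chlorophenyl group. C4 is therefore a stereocentre in the reactant and none in the alkene. The aromatic ring and its chlorine appear unchanged on both sides of the drawn reaction.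

The drawn structures give the two ends of this change. The path between them is what the calculation followed, from the saddle point down to both ends.

Energies are electronic, at B3LYP-D3(BJ)/def2-SVP in the gas phase, counted from the minimum at the reactant end of the path; how far a bond has come means the share made of its change in Wiberg bond order between the path's two ends. 35.5 kcal/mol up to the saddle point, -9.5 kcal/mol from end to end of the path. The saddle point in numbers: C6-C7 1.74 Å (bond order 0.61) and C4-O3 2.23 Å (bond order 0.16). 59%: so far, on the mean, the two breaking bonds have come at the saddle point; over 142 steps of the class, computed alike, the median is 59%, and the middle eight tenths run from 57% to 60%: this step lies at that median. These steps split at their median reaction energy, -14.7 kcal/mol: the more downhill half has its saddle points at a median of 59%, the other half at 59%: within a point of each other: in this class the two halves do not part; this step is of the less downhill half. Over 87 classes computed alike the classes' saddle points lie at a median of 27% in the most downhill third of the classes, by their median reaction energies (-107.9 kcal/mol to -31.5 kcal/mol), of 39% in the middle third and of 51% in the third at the uphill end (-9.5 kcal/mol to +39.7 kcal/mol); this step's class, at -14.7 kcal/mol, stands in the middle third; for related steps textbooks know this direction, the more downhill the earlier the saddle point, as the Hammond postulate. Of every 100 steps of this step's class 0 have the bond in C6-C7's place further along at the saddle point, 98 the one in C4-O3's place, and in 2 the two are level or no call can be made; in this step C4-O3 is the further along. Within 2 points of the median of this step's class: there lie eight of ten or more of its steps, and so much a next step of the class has to allow for.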